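`CC(=O)[CH:2]=[N+:3]=[N-:9].COC(=O)O[CH:6]=[C:8](C)C`

Two bonds have to be made, C2-C8 and N9-C6, in `CC(=O)[CH:2]=[N+:3]=[N-:9].COC(=O)O[CH:6]=[C:8](C)C>>COC(=O)O[C@@H:6]1[N:9]=[N:3][C@H:2](C(C)=O)[C:8]1(C)C`. The step drawn here, read from left to right, is a 1,3-dipolar cycloaddition of a diazo compound to an alkene. Take nothing about it on trust and begin with what the drawing itself shows. One partner is `CC(=O)[CH:2]=[N+:3]=[N-:9]`: C2 carries one hydrogen and an acetyl group, N3 is the middle atom of the diazo chain and bears the formal positive charge, and N9 is the terminal atom and bears the formal negative charge. The other partner is `COC(=O)O[CH:6]=[C:8](C)C`: C6 carries one hydrogen and the oxygen of the methyl carbonate group, C8 carries two methyl groups, and a double bond joins C6 to C8. The drawing has no bond that breaks outright. C2-N3 drops to a single bond, and C8-C6 drops to a single bond. In the drawn product `COC(=O)O[C@@H:6]1[N:9]=[N:3][C@H:2](C(C)=O)[C:8]1(C)C`, the atoms C6, N9, N3, C2 and C8 stand in a ring of five atoms; C6 keeps the carbonate oxygen, C2 keeps the acetyl group and C8 keeps both methyl groups. Everything beyond that drawing has to be tested against the calculation.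

Fix the terms of every number in advance: unless the sentence names something else, read every energy as electronic energy at B3LYP-D3(BJ)/def2-SVP in the gas phase and every barrier as measured from the complex of the two partners. Also, by bond order is meant the Wiberg bond order in the IAO basis.

Where on the path does the transition state lie? The transition state lies at 41% of the stretch of the path in which the bonds change. What do C2-C8 and N9-C6 look like at that spot? 41% into the stretch of the path in which the bonds change, the electronic energy at B3LYP-D3(BJ)/def2-SVP in the gas phase stands at 28.1 kcal/mol above the complex of the two partners; C2-C8 is 2.24 Å long (bond order 0.35), N9-C6 is 2.16 Å long (0.36). How high is that climb? The calculation gives a barrier that comes to 28.1 kcal/mol in electronic energy above the complex of the two partners at B3LYP-D3(BJ)/def2-SVP in the gas phase. Beside it stands a barrier that comes to 30.3 kcal/mol in electronic energy above the complex of the two partners at ωB97M-V/def2-TZVP//B3LYP-D3(BJ)/def2-SVP in the gas phase.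

Is this transition state early or late? Early or late is judged here by the bond orders: on average the two forming bonds have come 38% of their way at the transition state (early under 40%, late over 60%), which makes it early; the place on the way, in per cent of the stretch, is a second measure. Has N9-C6 or C2-C8 got further at the transition state? N9-C6 and C2-C8 are about equally far along at the transition state. Do C2-C8 and N9-C6 change together, or one after the other? Along the path C2-C8 and N9-C6 change together. And where does each reach its midpoint? C2-C8 is half changed at 50% of the stretch of the path in which the bonds change, and N9-C6 is half changed at 50% of that stretch. Along the path the bonds change in one stage.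

How long are C2-C8 and N9-C6 towards the close of that stretch? 97% into the stretch of the path in which the bonds change, the electronic energy at B3LYP-D3(BJ)/def2-SVP in the gas phase stands at 4.1 kcal/mol below the complex of the two partners; C2-C8 is 1.65 Å long (bond order 0.90), N9-C6 is 1.65 Å long (0.87). The point at 97% of that stretch is not the path's end: its energy stands 7.5 kcal/mol above the minimum at the product end of the path. For the whole step the calculation finds a -11.6 kcal/mol reaction energy in electronic energy between the minima at the two ends of the path at B3LYP-D3(BJ)/def2-SVP in the gas phase. B3LYP-D3(BJ)/def2-SVP puts this step's reaction energy too high: on the same geometries ωB97M-V/def2-TZVP gives -21.4 kcal/mol.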